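The forecaster could see the drawn structures, the bonds that change, and the boat shape asked of the transition state; it saw no energy and no computed geometry. The reactant `N#CC/[CH:7]=[CH:8]/[CH2:2][O:9][CH:4]=[CH2:5]` is an allyl vinyl ether with a cyanomethyl group on C7, and the product `N#CC[C@H:7]([CH2:5][CH:4]=[O:9])[CH:8]=[CH2:2]` is an aldehyde with a terminal alkene. Between the two drawings C5-C7 forms and O9-C2 breaks. C4-O9 rises to a double bond and so does C2-C8, while C5-C4 drops to a single bond and C8-C7 drops to a single bond as well. The six reacting atoms make up a ring at the saddle point.

The forecaster reasoned that a boat should lie above the chair alternative and above the usual barrier of the unsubstituted parent ether. It thought that the alkyl group on C7 would get a little in the way of the incoming vinyl carbon. It reasoned that the remote cyano group would pull electron density away from an allyl part that was expected to turn somewhat positive. Both effects were expected to push the boat barrier up slightly. On geometry, the forecaster argued that the carbon-oxygen bond should give way sooner than the carbon-carbon bond closes, since it thought that bond the weaker one and thought that oxygen would take up carbonyl character easily. It expected the boat to keep the new carbon-carbon contact long and the old carbon-oxygen bond clearly stretched. In overall bonding the forecaster pictured a saddle point midway between the two ends.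

Now to the optimised saddle point, which has a single imaginary frequency of 436i cm-1. The new carbon-carbon contact comes out with C5-C7 measuring 2.40 Å at the transition state, against C5-C7 measuring 1.55 Å at the product end of the path. The blind forecast of 2.30 Å for C5-C7 at the transition state was 0.10 Å too short, which counts as a hit. The ether bond starts with O9-C2 measuring 1.42 Å at the reactant end of the path, and the saddle point has O9-C2 measuring 1.97 Å at the transition state. For this second distance, the forecast of 1.95 Å for O9-C2 was 0.02 Å too short, which counts as a hit.

How far has the bonding come at that point? A word on definitions: the charges are IAO charges and the bond orders are of Wiberg's kind, in the IAO basis, at B3LYP-D3(BJ)/def2-SVP. By that count C5-C7 has made 30% of its change in bond order at the transition state, and O9-C2 has made 59% of its change in bond order. The four bonds that only change order can be read alongside: the oxygen side shows a C4-O9 bond order of 1.43 and a C5-C4 bond order of 1.50, the allyl side a C2-C8 bond order of 1.42 and a C8-C7 bond order of 1.50. Oxygen goes from O9 with a charge of -0.32 e at the reactant end of the path to O9 with a charge of -0.42 e at the transition state. Over the two bonds made and broken, on average the two forming and breaking bonds stand at 45% of their change in bond order. As to where the saddle point lies along the way, the blind forecast that the transition state would be central holds: the transition state is central.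

What remains is the height of the climb. For the energies, the level is ωB97M-V/def2-TZVP//B3LYP-D3(BJ)/def2-SVP in the gas phase and the energies are given in electronic energy, unless something else is named; a barrier is counted from the minimum at the reactant end of the path. The path computed for this step runs through the boat saddle point, though the chair is lower in energy. The product end is reached with a reaction energy of -14.0 kcal/mol in electronic energy between the minima at the two ends of the path at ωB97M-V/def2-TZVP//B3LYP-D3(BJ)/def2-SVP in the gas phase. Other functionals on the same geometries give a 34.7 kcal/mol barrier in electronic energy above the minimum at the reactant end of the path at PBE0-D3(BJ)/def2-SVP//B3LYP-D3(BJ)/def2-SVP in the gas phase and a 38.9 kcal/mol barrier in electronic energy above the minimum at the reactant end of the path at M06-2X/6-31G(d)//B3LYP-D3(BJ)/def2-SVP in the gas phase. At the reference level the calculation finds a 37.5 kcal/mol barrier in electronic energy above the minimum at the reactant end of the path at ωB97M-V/def2-TZVP//B3LYP-D3(BJ)/def2-SVP in the gas phase. The blind forecast of 35.0 kcal/mol for the barrier in electronic energy above the minimum at the reactant end of the path at ωB97M-V/def2-TZVP//B3LYP-D3(BJ)/def2-SVP in the gas phase was 2.5 kcal/mol too low.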